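On seeing the structures, the forecaster thought of a cycloaddition in which a three-atom unit closes a ring onto a carbon-carbon double bond. Before anything is estimated, what has to be known is who the players are: partner A is `C=C[C:7]#[N+:9][O-:5]`, which bears O5, C7 and N9, and partner B is `[CH2:3]=[C:1](Cl)C=O`, which bears C1 and C3. As drawn, the whole change is `C=C[C:7]#[N+:9][O-:5].O=C[C:1](Cl)=[CH2:3]>>C=C[C:7]1=[N:9][O:5][C@@:1](Cl)(C=O)[CH2:3]1`. C7-C3 forms and O5-C1 forms, so a ring closes that holds C7, N9, O5, C1 and C3. C3 is a methylene end, while C1 bears the chlorine and the aldehyde group. C7 bears a vinyl group.

How high would the climb be? The forecaster reasoned that the aldehyde group conjugated to the double bond should make the alkene a good partner for the dipole. It expected the climb to be somewhat easier than for a plain alkene. The forecaster thought the arrangement of the aldehyde group would cost a little while keeping the carbonyl conjugated, and it expected the vinyl group to matter only slightly.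

How long would the two new bonds be at the saddle point? The forecaster mistook the carbon end of the dipole for the nucleophilic one, which in a nitrile oxide is the oxygen, and argued that the methylene end should be open to attack. The forecaster judged the fully substituted carbon to be harder to reach, so it expected the carbon-oxygen contact to be the longer of the two. Where on the path would the saddle point lie? The forecaster reasoned that both contacts would still be long against their final lengths and that ring closure should release energy, so it guessed an early transition state.

Now the calculation, one question at a time. The reacting atoms form a ring of five atoms at the saddle point, with the aldehyde carbonyl group s-cis to the reacting double bond beside it, and the optimised structure has a single imaginary frequency of 392i cm-1. What is the carbon-carbon distance there? The geometry shows C7-C3 at 2.14 Å at the transition state, against C7-C3 at 1.51 Å at the product end of the path. The blind forecast of 2.20 Å for C7-C3 at the transition state came out 0.06 Å too long, which counts as a hit. And the carbon-oxygen distance? The same structure has O5-C1 at 2.50 Å, and the ring ends with O5-C1 at 1.41 Å at the product end of the path. On this second contact, the blind forecast of 2.50 Å for O5-C1 at the transition state came out exactly right, which counts as a hit.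

Distances alone do not tell how much bonding is present, and a measure has to be agreed: the charges are IAO charges and the bond orders are of Wiberg's kind, in the IAO basis, at B3LYP-D3(BJ)/def2-SVP. By that measure the saddle point carries a bond order of 0.33 for C7-C3 at the transition state and a bond order of 0.14 for O5-C1. Which motion carries the system over the top? In the calculation, of the stretching of the two forming bonds in the imaginary mode, C7-C3 makes up 78%. Does charge pass between the molecules? Here partner A has given up 0.05 e of charge at the transition state. How far along is the bonding overall? The bond orders say that on average the two forming bonds stand at 24% of their change in bond order at the transition state. As to the place of the saddle point on the path, the blind forecast that the transition state would be early holds: the saddle point is early.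

What remains is the energy, and a sceptic wants the convention stated: the level is ωB97M-V/def2-TZVP//B3LYP-D3(BJ)/def2-SVP in the gas phase and the energies are given in electronic energy, unless something else is named; a barrier is counted from the separated molecules. What does it cost to bring each molecule into its shape at the saddle point? The breakdown is this: the 14.6 kcal/mol of electronic energy to distort partner A, the 3.8 kcal/mol of electronic energy to distort partner B and the electronic interaction energy of -14.3 kcal/mol between them add up to the barrier of 4.1 kcal/mol in electronic energy above the separated molecules at B3LYP-D3(BJ)/def2-SVP in the gas phase. Where does the path end? The ring closure comes with a -51.8 kcal/mol reaction energy in electronic energy between the separate, relaxed molecules of the two sides at ωB97M-V/def2-TZVP//B3LYP-D3(BJ)/def2-SVP in the gas phase. The climb itself comes out as a barrier of 9.8 kcal/mol in electronic energy above the separated molecules at ωB97M-V/def2-TZVP//B3LYP-D3(BJ)/def2-SVP in the gas phase. The blind forecast of 11.0 kcal/mol for the barrier in electronic energy above the separated molecules at ωB97M-V/def2-TZVP//B3LYP-D3(BJ)/def2-SVP in the gas phase came out 1.2 kcal/mol too high, which counts as a hit.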